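A methyl group on the nitrogen, a furan ring on the neighbouring carbon, and an acetyl group on the oxygen at the other end of the chain are the groups around the reacting atoms in `C/[N:6]=[C:5](c1ccoc1)/[CH:2]=[C:7](/C)[O:8][C:4](C)=O>>C[N:6](/[C:5](c1ccoc1)=[CH:2]\[C:7](C)=[O:8])[C:4](C)=O`. The step drawn here, read from left to right, is a 1,5-shift of an acyl group from oxygen to nitrogen.

The reactant is a neutral molecule that contains an imine and an enol ester. N6 carries a methyl group and is double-bonded to C5. C5 bears the furan ring, attached through a ring carbon that is separated from the ring oxygen by one other ring carbon, and is joined by a single bond to C2. C2 carries one hydrogen and is double-bonded to C7. C7 bears a methyl group and O8. O8 has two single bonds, one to C7 and one to C4, the carbonyl carbon of the acetyl group. C4 also bears a methyl group and an unlabelled carbonyl oxygen. The five atoms N6, C5, C2, C7 and O8 form a chain with N6 and O8 at its ends, and C4 is attached to O8.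

One bond forms and one breaks at C4: the new bond N6-C4 forms, and O8-C4 breaks. In the same step, C5-C2 rises to a double bond and C7-O8 rises to a double bond. N6-C5 drops to a single bond, and C2-C7 drops to a single bond. None of the bonds of the furan ring appears among the changes, and the three methyl groups and the hydrogen on C2 stay on their atoms as drawn. The product is an isomer of the reactant: N6 is now an amide nitrogen bearing the methyl group, C5 and the acetyl carbon C4, and O8 is the oxygen of a methyl ketone at C7.

B3LYP-D3(BJ)/def2-SVP for energies, geometries and harmonic frequencies alike, an ideal gas at 298.15 K and 1 atm; in this class one molecule passes through the saddle point, and barriers count from the reactant at its lowest located minimum. A Gibbs free energy of activation adds to the electronic barrier the changes in zero-point energy, thermal enthalpy and, times minus the temperature, entropy. A correction of +1.6 kcal/mol leads from 7.4 kcal/mol in electronic energy to 9.0 kcal/mol in free energy. The entropy term alone comes to +2.4 kcal/mol: a single molecule keeps its translation and nearly all its rotation on the way to the saddle point. Over 96 counted reactions of the class: a median of +2.0 kcal/mol, +1.2 kcal/mol to +2.5 kcal/mol for four in five; here it lies inside that range. What to try on a further reaction of the class: add 2.0 kcal/mol, allow a margin of 0.8 kcal/mol; at least four cases in five stayed inside that. Here: 7.4 kcal/mol plus 2.0 kcal/mol makes 9.4 kcal/mol, against 9.0 kcal/mol computed: 0.4 kcal/mol apart, inside the margin.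

How often such an estimate holds was counted on some computed cases of the class; for further cases it may hold less often.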